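Two closed-shell molecules, four atoms trading partners. The forecaster thought at once of a four-centre exchange with nothing to help it. I write the structures down. The reactants are `[H]/N=[CH:2]\C` and `C[N:4](O)[C:1](=O)O`. The products are `[H]/N=[C:2](\C)[N:4](C)O` and `O=[CH:1]O`. I read off the changes. C1-H2 forms. N4-C2 forms. C2-H2 breaks. N4-C1 breaks. The reacting atoms C1, N4, C2 and H2 make a ring of four atoms at the transition state.

Now the forecaster's reasoning, before I look at anything else. The forecaster argued that a hydrogen handed from one carbon to another should be costly. It reasoned that neither carbon would be a good giver or taker of hydrogen. It expected a very high barrier for such an exchange. The forecaster thought some things would soften this. It reasoned that the hydroxyl group on N4 should weaken the link from N4 to the carboxyl carbon. It reasoned that the imine carbon would be open to attack by the lone pair on N4. The forecaster assumed that the hydrogen could only reach the carboxyl carbon once that carbon had given up much of its bond to nitrogen. So it expected the breaking nitrogen-carbon bond to be markedly stretched at the saddle point. It expected the new nitrogen-carbon bond to be the more advanced of the forming ones. The forecaster judged that the two sides should lie close in energy, so it guessed a central transition state.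

That is the forecast. I turn to the calculation.

The energies are electronic energies at B3LYP-D3/TZVP in the gas phase, each side as the set optimised it, each molecule on its own: the energies and the saddle point come from the RGD1 data set, which assigned the saddle point to this reaction with a trained classifier and reports no path followed from it at a DFT level. Ours are the bond orders (Wiberg, IAO basis) and the IAO charges, at B3LYP-D3(BJ)/def2-SVP on the set's geometries.

I take the geometry of the four-membered ring. On the nitrogen side, the optimised saddle point has N4-C2 at 1.59 Å at the transition state. For this new bond, the forecast of 1.60 Å for N4-C2 came out 0.01 Å too long, which counts as a hit. Next to it stands N4-C1 at 1.59 Å. About the bond that breaks: the forecast of 2.00 Å for N4-C1 came out 0.41 Å too long. The hydrogen sits between its two carbons, with C2-H2 at 1.34 Å and C1-H2 at 1.58 Å.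

Now the bond orders. On the two forming bonds: the bond order of C1-H2 at the transition state, 0.29, is smaller than that of N4-C2, 0.76. On the two breaking bonds: the bond order of C2-H2 at the transition state, 0.50, is smaller than that of N4-C1, 0.72. As shares of change, N4-C2 has made 64% of its change in bond order at the transition state, and C1-H2 has made 32% of its change in bond order. At the transition state, N4-C2 is further along than C1-H2. For the ring as a whole, on average the four forming and breaking bonds stand at 45% of their change in bond order at the transition state. The blind forecast that the transition state would be central holds: this is a central transition state.

The energies remain. Between the two sides the calculation gives a reaction energy of 5.1 kcal/mol. The way back has a reverse barrier of 65.7 kcal/mol above the separate products. The forward climb comes out as a barrier of 70.8 kcal/mol above the separate reactants. On that height, the blind forecast of 85.0 kcal/mol for the barrier came out 14.2 kcal/mol too high.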